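`C=CC[N:6]=[N+:9]=[N-:3].C/[CH:1]=[CH:2]\[N+](=O)[O-]`

The question: which path carries this azide and this alkene to the ring, where on it does the transition state lie, and how high is the barrier?

Two bonds have to be made, N6-C1 and N3-C2, and none has to be broken. The reaction as drawn is `C=CC[N:6]=[N+:9]=[N-:3].C/[CH:1]=[CH:2]\[N+](=O)[O-]>>C=CC[N:6]1[N:9]=[N:3][C@@H:2]([N+](=O)[O-])[C@H:1]1C`. As drawn, from left to right, this step is a 1,3-dipolar cycloaddition of an azide to an alkene.

In the azide, N6 is the nitrogen that carries the allyl group, N3 is the terminal nitrogen, and N9 stands between them. In the alkene, C1 carries the methyl group and C2 carries the nitro group. The new bonds join the allyl-bearing nitrogen to the methyl-bearing carbon and the terminal nitrogen to the nitro-bearing carbon. In the drawn product, C1-C2 drops to a single bond, and so does N6-N9. The drawn product holds a five-membered ring. Going round that ring, the atoms read N6, N9, N3, C2, C1. The carbon-carbon double bond of the allyl group stands unchanged on both sides of the arrow, and so does the nitro group. C1 and C2 each carry four different groups in the drawn product.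

With these structures in hand, the path can be followed from the reactant end to the product end, watching N6-C1 and N3-C2. Read every energy as electronic energy at B3LYP-D3(BJ)/def2-SVP in the gas phase unless the sentence names something else, and every barrier as measured from the complex of the two partners. Throughout, the charges are IAO charges and the bond orders are of Wiberg's kind, in the IAO basis. The path has a single stage.

Look at the pairs N6 and C1, and N3 and C2: 2% into the stretch of the path in which the bonds change, the electronic energy at B3LYP-D3(BJ)/def2-SVP in the gas phase stands at 6.7 kcal/mol above the complex of the two partners; N6-C1 is 2.48 Å long (bond order 0.07), N3-C2 is 2.69 Å long (0.04).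

Where does the transition state lie? The transition state is reached at 46% of the stretch of the path in which the bonds change.

How high is the barrier? The calculation gives a 16.4 kcal/mol barrier at B3LYP-D3(BJ)/def2-SVP in the gas phase, in electronic energy, above the complex of the two partners, and beside it stands a 20.7 kcal/mol barrier at ωB97M-V/def2-TZVP//B3LYP-D3(BJ)/def2-SVP in the gas phase, in electronic energy, above the complex of the two partners.

Is this transition state early or late? At the transition state the two forming bonds stand, on average, at 36% of their change in bond order; under 40% counts as early and over 60% as late, so it is early; the per cent of the stretch measures something else, the place on the way.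

Now N6-C1 and N3-C2 once more: 77% into the stretch of the path in which the bonds change, the electronic energy at B3LYP-D3(BJ)/def2-SVP in the gas phase stands at 2.7 kcal/mol above the complex of the two partners; N6-C1 is 1.70 Å long (bond order 0.78), N3-C2 is 1.87 Å long (0.71). At 77% of that stretch the path is not yet at its end: the energy there lies 24.1 kcal/mol above the minimum at the product end of the path. The step has a -21.4 kcal/mol reaction energy at B3LYP-D3(BJ)/def2-SVP in the gas phase, in electronic energy, between the minima at the two ends of the path.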